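Sulfur in the sulfide `C[S:3]COC(C)=O` bears two carbon substituents: a methyl group and a methylene group whose carbon also carries the single-bonded oxygen of an acetate ester. As drawn, S3 has no oxygen attached. Its partner, the peracid `[O:1]=[C:5]([O:2][OH:8])C1CC1`, has a cyclopropyl group on the carbonyl carbon C5, whose three-membered ring is made of carbon atoms alone. C5 also holds the double-bonded O1 and the single-bonded O2, and O2 is joined to the terminal O8, which bears H8. The labelled reaction is `CC(=O)OC[S:3]C.C1CC1[C:5](=[O:1])[O:2][OH:8]>>CC(=O)OC[S@:3](C)=[O:8].C1CC1[C:5]([OH:1])=[O:2]`. As drawn, from left to right, this step is an oxidation of a sulfide or thiophene at sulfur by a peracid.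

The oxygen atom transferred to sulfur is O8, the outer atom of the peroxide unit. Two bonds form, S3-O8 and H8-O1, and two break, O8-O2 and O8-H8. The hydrogen H8 therefore passes from O8 to O1, the carbonyl oxygen of the peracid. Within the carboxyl unit, C5-O1 drops to a single bond and O2-C5 rises to a double bond. None of the bonds of the methyl group, the methylene group, the acetate ester or the cyclopropyl group stands among those that change. The new sulfur compound is `CC(=O)OC[S@:3](C)=[O:8]`, in which S3 bears O8 beside its two carbon substituents and is drawn with a specified configuration. The other product is the carboxylic acid `[O:2]=[C:5]([OH:1])C1CC1`, in which O2 is the carbonyl oxygen and O1 carries the former H8.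

Both barriers are electronic energies in the gas phase, counted from the separated molecules, on geometries from B3LYP-D3(BJ)/def2-SVP. +2.9 kcal/mol: by so much this step's barrier moves from B3LYP-D3(BJ)/def2-SVP, 2.2 kcal/mol, to B3LYP-D3(BJ)/def2-TZVP, 5.1 kcal/mol. Over 68 steps of the class, computed alike, that change has a median of +0.6 kcal/mol; its middle eight tenths run from -0.5 kcal/mol to +2.1 kcal/mol: this step lies over the upper end of that span. The barrier at B3LYP-D3(BJ)/def2-SVP with the class's median added came within 1.5 kcal/mol of the barrier at B3LYP-D3(BJ)/def2-TZVP in eight of ten or more of these steps: allow for as much on a next step of the class. For this step the sum did not come within the allowance: 2.8 kcal/mol, 2.3 kcal/mol from its barrier at B3LYP-D3(BJ)/def2-TZVP; with nothing added the two barriers lie 2.9 kcal/mol apart; this step is one of the 68 steps counted.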